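`FC(F)(F)C(F)(F)[C@@H]1C[C@@H:3]2[CH:2]=[N:5][C@H:8]1[N:1]=[N:4]2>>FC(F)(F)C(F)(F)[C@@H]1C[CH:3]=[CH:2][N:5]=[CH:8]1.[N:4]#[N:1]`

`C1C[C@H:8]2[N:1]=[N:4][C@@H:3]1[CH:2]=[N:5]2>>C1C[CH:8]=[N:5][CH:2]=[CH:3]1.[N:4]#[N:1]`

As drawn, from left to right, either reaction is a retro-Diels-Alder loss of dinitrogen from the bridged adduct of an azine and an alkene or allene.

What stays the same in the pentafluoroethyl member and the hydrogen member is the core: a cage with two bridgehead carbons, C3 and C8, joined by three bridges of two atoms each. One bridge is N4 and N1, linked by a double bond, with N4 on C3 and N1 on C8. The second is C2 and N5, a carbon-nitrogen double bond, with C2 on C3 and N5 on C8. The third is a pair of saturated carbons that carry no labels. Any two bridges and the two bridgeheads make a ring of six atoms.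

In both reactions two bonds break, C3-N4 and N1-C8, and no new bond joins atoms that were apart. N4-N1 ends as a triple bond. In the remaining ring, C3-C2 rises to a double bond, N5-C2 drops to a single bond and C8-N5 rises to a double bond.

The one change lies on the saturated bridge, which runs from C3 through a methylene carbon to a second carbon bonded to C8. In the hydrogen member this second carbon is a methylene carbon too. In the pentafluoroethyl member it carries the pentafluoroethyl group in place of one hydrogen. The group stands on a carbon with no bond change of its own, next to C8, which loses its bond to N1.

Each reaction gives two products: dinitrogen and a six-membered ring with N5 as its one nitrogen, a dihydropyridine. In the pentafluoroethyl member this ring keeps the group on the same carbon, next to C8.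

The two barriers have the same kind of zero: the reactant at its lowest located minimum; the numbers compared are barriers at B3LYP-D3(BJ)/def2-SVP in the gas phase; gaps of 1.0 kcal/mol or less are left uncalled; both kinds of energy rest on the geometries computed at B3LYP-D3(BJ)/def2-SVP, and the harmonic frequencies are computed there too; a free energy here means 298.15 K and an ideal gas at 1 atm for every molecule.

In electronic energy the calculation gives 8.7 kcal/mol for the pentafluoroethyl member and 7.7 kcal/mol for the hydrogen member: 1.0 kcal/mol apart, and so too close to call.

The pentafluoroethyl member comes to a barrier of 6.8 kcal/mol in free energy, the hydrogen member to one of 5.5 kcal/mol; the hydrogen member's is the lower by 1.3 kcal/mol.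

With the change of the kind of energy the pentafluoroethyl member's barrier moves by -1.9 kcal/mol and the hydrogen member's by -2.2 kcal/mol; the gap between the two, counted as the hydrogen member's barrier less the pentafluoroethyl member's, changes from -1.0 kcal/mol to -1.3 kcal/mol, by 0.3 kcal/mol.

With 416 pairs of 385 reactions of this class counted, 2.2 kcal/mol is the median size of a barrier's move and 0.1 kcal/mol that of a gap's; eight of ten gaps move by 0.3 kcal/mol or less; of the 71 pairs with a called gap in electronic energy the order is the same in free energy for 44, the other way round for none and too close to call for 27; this pair is among those counted.

For a further pair of this class, the gap in electronic energy carries over to free energy as it is, within 0.3 kcal/mol in eight cases of ten; a barrier by itself moves by 2.2 kcal/mol in the median, at least twice as far as a gap (0.1 kcal/mol); none of these numbers says how accurate the harmonic treatment is.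

Worked on this pair: a move of 0.3 kcal/mol, within the allowance of 0.3 kcal/mol; in electronic energy the two are too close to call; in free energy the hydrogen member has the lower barrier.

How often such an estimate holds was counted on some computed cases of the class; for further cases it may hold less often.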